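A: Start with what the forecaster could see. It had the two drawn structures, `O/N=C1/C[CH2:5][C@H:6]1[OH:3]` and `CC/C(C=O)=N/O`, the list of bonds that change, and the level and medium asked for. It had no geometry, no energy, no charge.

B: And the drawing itself says what?

A: A ring of four carbons, with the oxime carbon in it. C6 carries the hydroxyl group, O3-H3, and C5 is the ring methylene joined to C6. In the step C5-C6 breaks, O3-H3 breaks, and C5-H3 forms. The ring opens to a chain with an aldehyde at C6 and a methyl end at C5.

B: H3 has to travel from O3 to C5, and C5 is bonded to C6. Which atoms make up the ring of reacting atoms?

A: H3, O3, C6 and C5, four atoms. The forecaster reasoned that a hydrogen passed across so tight an array would have poor overlap with both its partners. It expected this topology to be costly.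

B: Did it see anything working the other way?

A: The forecaster argued that opening the small ring should drive the step. It also thought that the emerging aldehyde would be stabilised by conjugation with the neighbouring oxime double bond. Neither effect, in the forecaster's view, would rescue the four-centre topology. The forecaster concluded that the barrier should lie above that of six-centre hydrogen transfers but below that of a plain homolytic ring cleavage.

B: And the geometry?

A: The forecaster pictured H3 roughly midway between O3 and C5, with the old bond stretched and the new one still long. It reasoned that the driving force would pull the saddle toward the reactant, while the difficult hydrogen transfer would demand considerable progress. Weighing the two, the forecaster judged that the transition state would be central.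

B: Then to the calculation. Where does H3 start?

A: The optimised reactant has an O3-H3 distance of 0.97 Å at the reactant end of the path. At the saddle point the same bond shows an O3-H3 distance of 1.32 Å at the transition state. On that length, the forecast of 1.25 Å for O3-H3 is 0.07 Å shorter than the calculated value and counts as a hit.

B: And the other side of H3?

A: The saddle point has a C5-H3 distance of 1.49 Å. The forecast of 1.45 Å for C5-H3 is 0.04 Å shorter than the calculated value and counts as a hit.

B: What is the ring bond doing meanwhile?

A: It goes from a C5-C6 distance of 1.56 Å at the reactant end of the path to a C5-C6 distance of 1.96 Å at the transition state.

B: What moves in the imaginary mode?

A: There is a single imaginary frequency of 2132i cm-1. Within it, C5-H3 makes up 56% of the stretching of the three forming and breaking bonds in the imaginary mode, and O3-H3 makes up 43% of the stretching of the three forming and breaking bonds in the imaginary mode.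

B: How far along are the bonds themselves? Say how that is counted.

A: A word on the scheme: the charges are IAO charges and the bond orders are of Wiberg's kind, in the IAO basis, at B3LYP-D3(BJ)/def2-SVP. By that count, O3-H3 has made 69% of its change in bond order at the transition state, and C5-C6 has made 53% of its change in bond order. For the new bond, C5-H3 has made 22% of its change in bond order. Over all three, on average the three forming and breaking bonds stand at 48% of their change in bond order. As to where the saddle sits, the blind forecast that the transition state would be central holds: the transition state is central.

B: Do the charges shift?

A: C5 goes from a charge of -0.25 e on C5 at the reactant end of the path to a charge of -0.40 e on C5 at the transition state. C6 goes from a charge of 0.08 e on C6 at the reactant end of the path to a charge of 0.20 e on C6 at the transition state.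

B: Now the energies. On what footing?

A: The convention: what follows is electronic energy at ωB97M-V/def2-TZVP on geometries from B3LYP-D3(BJ)/def2-SVP in the gas phase wherever nothing else is named, with each barrier counted from the minimum at the reactant end of the path. Across the step the computed path has a -12.0 kcal/mol reaction energy in electronic energy between the minima at the two ends of the path at ωB97M-V/def2-TZVP//B3LYP-D3(BJ)/def2-SVP in the gas phase.

B: How high is the climb?

A: The saddle point stands at an 82.6 kcal/mol barrier in electronic energy above the minimum at the reactant end of the path at ωB97M-V/def2-TZVP//B3LYP-D3(BJ)/def2-SVP in the gas phase. For this height, the blind forecast of 56.0 kcal/mol for the barrier in electronic energy above the minimum at the reactant end of the path at ωB97M-V/def2-TZVP//B3LYP-D3(BJ)/def2-SVP in the gas phase lies 26.6 kcal/mol under the calculated value.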